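`CC(=O)OC[C:5]#[N+:9][N-:2][CH:8]=[CH2:1]`

What has to be made and broken among C1, C5, C8, N2 and N9 in `CC(=O)OC[C:5]#[N+:9][N-:2][CH:8]=[CH2:1]>>CC(=O)OC[C:5]1=[N:9][N:2]=[CH:8][CH2:1]1`? The step drawn here, read from left to right, is a 1,5-electrocyclisation of an N-vinyl nitrile imine.

How many bonds have to be made, and how many broken? One new bond has to be made: C5-C1 forms between the two ends of a chain of five atoms. None has to be broken outright. Every link of the reactant stays in place, and the other changes are changes of bond order.

What does the chain look like in the reactant? It runs from C5 through N9 and N2 to C8 and C1. C5 is joined to N9 by a triple bond. N9 bears a positive formal charge and N2 a negative one. N2 is bonded to N9 on one side and to C8 on the other, and C8 and C1 make up the vinyl group, with one hydrogen on C8 and two on C1.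

What sits at the reacting atoms beyond that? C5 carries the acetoxymethyl group, a methylene group tied through oxygen to an acetyl group. C8 and C1 carry hydrogen alone, and N2 and N9 carry no substituent.

Which orders change as drawn? C8-C1, a double bond in the reactant, drops to a single bond. N2-C8, a single bond in the reactant, rises to a double bond. C5-N9, a triple bond in the reactant, drops to a double bond.

What is new in the product? It is `CC(=O)OC[C:5]1=[N:9][N:2]=[CH:8][CH2:1]1`, a neutral five-membered ring of three carbons and two nitrogens, closed by C5-C1. C1 is now a ring methylene group, and C5 bears the acetoxymethyl group as its substituent on the ring.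

Electronic energies in the gas phase, barriers from the reactant at its lowest located minimum; both levels on geometries from B3LYP-D3(BJ)/def2-SVP. This step's barrier is 17.6 kcal/mol at B3LYP/def2-SVP and 16.6 kcal/mol at B3LYP-D3(BJ)/def2-SVP: it moves by -1.0 kcal/mol. The class's own record, 100 steps computed alike: a median move of -1.5 kcal/mol, eight of ten from -2.0 kcal/mol to -0.7 kcal/mol: this step lies inside that span. For a next step of this class computed alike: add the class's median to the barrier at B3LYP/def2-SVP and allow for 0.8 kcal/mol: in eight of ten or more of these steps the sum lay that near the barrier at B3LYP-D3(BJ)/def2-SVP. This step's own sum, 16.1 kcal/mol, misses its barrier at B3LYP-D3(BJ)/def2-SVP by 0.5 kcal/mol: within the allowance; taken as it is, the barrier at B3LYP/def2-SVP misses that at B3LYP-D3(BJ)/def2-SVP by 1.0 kcal/mol; this step is one of the 100 steps counted.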